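What happens to the bonds in this selenoxide, and how high is the barrier for the step?

Let us start with the drawing, `C[Se@:1]([CH2:6][C:7](c1ccoc1)=[CH2:4])=[O:2]>>C[Se:1][O:2][CH2:4][C:7](c1ccoc1)=[CH2:6]`, and with what sits on the reacting atoms. Se1 carries a methyl group, the oxygen O2 through a double bond, and the methylene carbon C6, and its configuration is specified in the reactant. C6 is joined by a single bond to C7. C7 bears a furan ring, attached through a ring carbon that is not next to the ring oxygen, and it has a double bond to the methylene end C4.

The step drawn here, read from left to right, is a [2,3]-sigmatropic rearrangement of an allylic sulfoxide or selenoxide (the Mislow-Evans type).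

Of the five bonds that change among these atoms, one forms, one breaks and three change their order. O2 and C4 share no bond in the reactant, and C4-O2 forms as the new bond. C6-Se1 breaks, which takes the selenium off the carbon chain. Se1-O2 drops to a single bond, C4-C7 drops to a single bond, and C7-C6 rises to a double bond. Neither the methyl group nor the furan ring has a bond among the five. At the saddle point the reacting atoms form a ring of five atoms: Se1, O2, C4, C7 and C6. What is new in the product `[CH2:6]=[C:7]([CH2:4][O:2][Se:1]C)c1ccoc1` is O2 bridging Se1 and C4; Se1 bears the methyl group and O2 alone, and C6 is now the methylene end on C7.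

The geometries come from B3LYP-D3(BJ)/def2-SVP; the barriers, electronic energies in the gas phase, count from the reactant at its lowest located minimum. From B3LYP/def2-SVP to B3LYP-D3(BJ)/def2-SVP this step's barrier goes from 9.9 kcal/mol to 9.3 kcal/mol: by -0.6 kcal/mol. Of its class 114 steps are computed alike: for them that move has a median of -0.8 kcal/mol, and eight of ten lie between -1.5 kcal/mol and +0.1 kcal/mol: this step lies inside that span. In eight of ten or more of these steps the class's median, added to the barrier at B3LYP/def2-SVP, gave the barrier at B3LYP-D3(BJ)/def2-SVP to within 0.9 kcal/mol: on a next step of the class computed alike allow for that much. This step's own sum, 9.1 kcal/mol, misses its barrier at B3LYP-D3(BJ)/def2-SVP by 0.2 kcal/mol: within the allowance; taken as it is, the barrier at B3LYP/def2-SVP misses that at B3LYP-D3(BJ)/def2-SVP by 0.6 kcal/mol; this step is itself among the 114 steps counted. With the geometries unchanged, a better level, ωB97M-V/def2-TZVP, gives this step a barrier of 17.1 kcal/mol.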